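`c1ccc(/[CH:3]=[CH:4]/[O:2][CH2:6][C:7]#[CH:8])nc1>>c1ccc([C@@H:3]([CH:8]=[C:7]=[CH2:6])[CH:4]=[O:2])nc1`

`CCOC(=O)/[CH:3]=[CH:4]/[O:2][CH2:6][C:7]#[CH:8]>>CCOC(=O)[C@H:3]([CH:8]=[C:7]=[CH2:6])[CH:4]=[O:2]`

Read from left to right, both reactions drawn here are of one class: each is a propargyl Claisen-type [3,3]-sigmatropic rearrangement to an allene.

The single change between the two structures is the group on C3: a pyridine ring in the 2-pyridyl member, joined through the ring carbon next to its nitrogen, and an ethyl ester in the ethoxycarbonyl member, joined through its carbonyl carbon. The remaining chain of the two reactants is identical. C3 is doubly bonded to C4, C4 carries O2, O2 is joined to the methylene carbon C6, and C6 is joined to C7, which is triply bonded to the terminal carbon C8. Each reactant is a propargyl vinyl ether. In both members, C3-C8 forms and O2-C6 breaks, and the reacting atoms form a ring of six atoms at the transition state. Within that ring, C4-O2 rises to a double bond, C3-C4 drops to a single bond, C6-C7 rises to a double bond, and C7-C8 drops from a triple to a double bond. The changed group therefore stands on an atom that gains a bond, and none of its own bonds is drawn as changing. Each product is an aldehyde: C3 carries the changed group, a hydrogen, the carbonyl carbon C4 with O2, and an allene chain of C8, C7 and the terminal methylene C6.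

A barrier means, for both members, the height above the reactant at its lowest located minimum; electronic energy and the level B3LYP-D3(BJ)/def2-SVP hold for every barrier here; two barriers that lie 1.0 kcal/mol or less apart count as too close to call; no structure is optimised anew in the solvent model: the geometries are the gas-phase ones.

In the gas phase, the 2-pyridyl member has a barrier of 28.5 kcal/mol and the ethoxycarbonyl member one of 30.2 kcal/mol; between the two lies a gap of 1.7 kcal/mol, the 2-pyridyl member being the lower.

The barriers in a conductor-like polarizable continuum model of toluene are 28.6 kcal/mol for the 2-pyridyl member and 30.4 kcal/mol for the ethoxycarbonyl member; the gap is 1.8 kcal/mol, and the lower barrier is the 2-pyridyl member's.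

Between the gas phase and the conductor-like model of toluene the two barriers move by +0.1 kcal/mol (the 2-pyridyl member) and +0.2 kcal/mol (the ethoxycarbonyl member); the gap, the ethoxycarbonyl member's barrier less the 2-pyridyl member's, goes from +1.7 kcal/mol to +1.8 kcal/mol: a move of 0.1 kcal/mol.

Among 79 counted pairs that 54 reactions of the class form, the median size of a barrier's move is 0.3 kcal/mol, that of a gap's move 0.2 kcal/mol; 0.3 kcal/mol or less holds for eight of ten gaps; where the gap is called in the gas phase, in 64 pairs, the order holds in the conductor-like model of toluene in 64, turns in none and is too close to call in none; this pair is one of those counted.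

With a further pair of the class in view, carry the gap over from the gas phase to the conductor-like model of toluene unchanged and allow 0.3 kcal/mol, which covers eight cases of ten; a single barrier moves further, though by less than twice as much: 0.3 kcal/mol in the median against 0.2 kcal/mol; these numbers leave aside how near the continuum model comes to the truth.

This pair's own move of the gap, 0.1 kcal/mol, lies within the 0.3 kcal/mol of eight in ten; the order of the two holds, with the 2-pyridyl member the lower in the gas phase as in the conductor-like model of toluene.

How often such an estimate holds was counted on some computed cases of the class; for further cases it may hold less often.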